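`Fc1c(F)c(F)c([C:7](=[CH2:11])/[CH:4]=[CH:5]\[CH:8]=[CH:10]/[CH3:3])c(F)c1F`

Start with the reactant as drawn, `C=C(c1c(F)c(F)c(F)c(F)c1F)/[CH:4]=[CH:5]\[CH:8]=[CH:10]/[CH3:3]`. One end of the chain is a methyl group, C3, and H3 is one of its hydrogens. From C3 the chain runs to C10, C10 is double-bonded to C8, C8 is joined to C5, C5 is double-bonded to C4, and C4 is joined to C7. C7 carries the two groups worth noting: the pentafluorophenyl ring and a methylene end, C11, double-bonded to C7. C4 bears one hydrogen and sits next to C7, and C11 sits on C7 as well, so both carbons that receive H3 in the two paths lie beside the ring-bearing carbon.

The fork lies at the receiving end. H3-C3 breaks on both paths, and each path forms one new bond to H3. On the one-five hydrogen shift to Z-alkene path that bond is H3-C4: `C=C(c1c(F)c(F)c(F)c(F)c1F)/[CH:4]=[CH:5]\[CH:8]=[CH:10]/[CH3:3]>>C=C(c1c(F)c(F)c(F)c(F)c1F)[CH2:4]/[CH:5]=[CH:8]\[CH:10]=[CH2:3]`. Here C3-C10 and C8-C5 each rise to a double bond, while C10-C8 and C5-C4 each drop to a single bond. The double bond C7-C11 stays as drawn, and C4 ends up as a methylene carbon between the new diene and the ring-bearing alkene.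

On the one-seven hydrogen shift to EZ-alkenes path the new bond is H3-C11: `Fc1c(F)c(F)c([C:7](=[CH2:11])/[CH:4]=[CH:5]\[CH:8]=[CH:10]/[CH3:3])c(F)c1F>>Fc1c(F)c(F)c(/[C:7]([CH3:11])=[CH:4]/[CH:5]=[CH:8]\[CH:10]=[CH2:3])c(F)c1F`. The same four bonds change, and two further bonds join them: C4-C7 rises to a double bond and C7-C11 drops to a single bond. C11 ends up as a methyl group on C7, and the three double bonds run unbroken from C3 to C7.

What would one expect from this? The forecaster reasoned that the one-five shift would demand a high activation because its compact array must bridge two carbons held rather far apart. It thought that the aryl-bearing alkene would be left isolated from the new diene in that product. The forecaster pictured the one-seven shift on a helical arrangement, and it thought that the chain ends would approach each other naturally along the helix. The Z configuration of the interior double bonds should predispose the chain to curl this way. The forecaster argued that the one-seven product would keep the ring in conjugation at C7. The forecaster expected that the one-seven path would have the clearly lower barrier, and it guessed a definite gap between the two.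

The level is ωB97M-V/def2-TZVP//B3LYP-D3(BJ)/def2-SVP in the gas phase and the energies are given in electronic energy, unless something else is named; a barrier is counted from the reactant at its lowest located minimum. On the order of the two barriers, the blind forecast that the one-seven hydrogen shift to EZ-alkenes path would have the lower barrier holds: the barrier in electronic energy above the reactant at its lowest located minimum at ωB97M-V/def2-TZVP//B3LYP-D3(BJ)/def2-SVP in the gas phase on the one-five hydrogen shift to Z-alkene path, 40.9 kcal/mol, is higher than that on the one-seven hydrogen shift to EZ-alkenes path, 25.6 kcal/mol. The blind forecast of 8.0 kcal/mol for the gap by which the one-seven hydrogen shift to EZ-alkenes path would lie below the other, both barriers taken in electronic energy above the reactant at its lowest located minimum at ωB97M-V/def2-TZVP//B3LYP-D3(BJ)/def2-SVP in the gas phase, came out 7.3 kcal/mol too small.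

Next, the saddle points. By bond order is meant the Wiberg bond order in the IAO basis, by charge the IAO charge, at B3LYP-D3(BJ)/def2-SVP. Follow the arriving hydrogen on each path. H3-C4 stands at 47% of its change in bond order at the transition state of the one-five hydrogen shift to Z-alkene path, and at the transition state of the one-five hydrogen shift to Z-alkene path, H3-C3 and H3-C4 are about equally far along. On the other path, H3-C11 stands at 48% of its change in bond order at the transition state of the one-seven hydrogen shift to EZ-alkenes path, and at the transition state of the one-seven hydrogen shift to EZ-alkenes path, H3-C3 and H3-C11 are about equally far along. The transition state is central in both paths.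

With both saddle points in hand, the two barriers can be set side by side. The one-seven hydrogen shift to EZ-alkenes path is favoured over the one-five hydrogen shift to Z-alkene path, of the paths computed, and the barrier in electronic energy above the reactant at its lowest located minimum at ωB97M-V/def2-TZVP//B3LYP-D3(BJ)/def2-SVP in the gas phase of the one-five hydrogen shift to Z-alkene path lies 15.3 kcal/mol above that of the one-seven hydrogen shift to EZ-alkenes path.

What tells the two transition states apart? Start at the departing end, where the two paths are about the same in the share of its change in bond order that H3-C3 has made, the charge on H3 and the charge on C3, all at the transition state. The receiving end is a different atom on each path, C4 on one and C11 on the other. At their saddle points these atoms carry a charge of -0.21 e on C4 at the transition state of the one-five hydrogen shift to Z-alkene path and a charge of -0.33 e on C11 at the transition state of the one-seven hydrogen shift to EZ-alkenes path.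

The drawn products differ in where the double bonds end up. The reaction energy in electronic energy between the separate, relaxed molecules of the two sides at ωB97M-V/def2-TZVP//B3LYP-D3(BJ)/def2-SVP in the gas phase on the one-five hydrogen shift to Z-alkene path, 2.4 kcal/mol, is higher than that on the one-seven hydrogen shift to EZ-alkenes path, -2.4 kcal/mol. The last thing to note down is the pair of barriers from the geometry step. The barrier in electronic energy above the reactant at its lowest located minimum at B3LYP-D3(BJ)/def2-SVP in the gas phase on the one-seven hydrogen shift to EZ-alkenes path, 19.1 kcal/mol, is lower than that on the one-five hydrogen shift to Z-alkene path, 38.9 kcal/mol.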